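Look first at what sits on the reacting atoms as drawn. In `CCC/[C:1](C)=[S+:6]/[O-:7]`, C1 carries a methyl group and a propyl group and is doubly bonded to S6, and S6 in turn holds O7. The formal charges sit on S6 and O7, plus on sulfur and minus on oxygen. In `C[C:4]#[C:3]CC#N` the two carbons of the triple bond differ in their substituents: C4 carries a methyl group, and C3 carries a cyanomethyl group.

Which atoms can meet? C1 and O7 are the two ends that reach for the triple bond, and each can go to either alkyne carbon. That gives you a fork. On path 1, `CCC/[C:1](C)=[S+:6]/[O-:7].C[C:4]#[C:3]CC#N>>CCC[C@@:1]1(C)[S:6][O:7][C:3](CC#N)=[C:4]1C`, C1-C4 forms and O7-C3 forms. On path 2, `CCC/[C:1](C)=[S+:6]/[O-:7].C[C:4]#[C:3]CC#N>>CCC[C@@:1]1(C)[S:6][O:7][C:4](C)=[C:3]1CC#N`, C1-C3 forms and O7-C4 forms. Both products hold a ring of five atoms: C1, S6, O7 and the two former alkyne carbons. In both, C1-S6 drops to a single bond and C3-C4 drops from a triple to a double bond. What differs? The place of the substituents: on path 1 the cyanomethyl group stands on the ring carbon bonded to O7, and on path 2 it stands on the ring carbon bonded to C1.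

What would you guess from the structures alone? The forecaster reasoned that the doubly substituted C1 would meet the alkyne end with only a methyl group more comfortably. It reasoned that the cyanomethyl group would pull electron density from C3 and leave C4 the end more willing to take up C1. It also thought that O7 would go comfortably to C3. The forecaster expected that path 1 would have the lower barrier.

Energies are given in electronic energy at ωB97M-V/def2-TZVP//B3LYP-D3(BJ)/def2-SVP in the gas phase, unless something else is named, and a barrier is counted from the separated molecules. The blind forecast that path 1 would have the lower barrier does not hold: the barrier in electronic energy above the separated molecules at ωB97M-V/def2-TZVP//B3LYP-D3(BJ)/def2-SVP in the gas phase on path 1, 24.1 kcal/mol, and that on path 2, 24.3 kcal/mol, are about the same.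

So what do the two transition states look like? The bond orders are of Wiberg's kind, in the IAO basis and the charges are IAO charges, at B3LYP-D3(BJ)/def2-SVP. Take the new bonds of path 1. C1-C4 stands at 33% of its change in bond order at the transition state of path 1, and O7-C3 stands at 29% of its change in bond order. Now the other pairing of atoms. C1-C3 stands at 34% of its change in bond order at the transition state of path 2, and O7-C4 stands at 28% of its change in bond order. The transition state is early in both paths.

How far apart are the two barriers, then? The barrier in electronic energy above the separated molecules at ωB97M-V/def2-TZVP//B3LYP-D3(BJ)/def2-SVP in the gas phase of path 2 and that of path 1 lie 0.2 kcal/mol apart, which counts as about the same. Can you name one path over the other? Path 1 and path 2 lie too close to name a winner.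

Where do the two transition states part company? Start with what they share. The two paths are about the same in the charge on C1 and the charge on O7, all at the transition state. Your attention belongs on the alkyne carbons. Read each pair in this order: the carbon that meets C1, then the carbon that meets O7. Path 1 has a charge of -0.08 e on C4 at the transition state of path 1, beside a charge of 0.03 e on C3. Path 2 has a charge of -0.13 e on C3 at the transition state of path 2, beside a charge of 0.07 e on C4.

What of the products? Each path ends in its own ring, and you can set the two against each other. The reaction energy in electronic energy between the separate, relaxed molecules of the two sides at ωB97M-V/def2-TZVP//B3LYP-D3(BJ)/def2-SVP in the gas phase on path 1, -48.2 kcal/mol, is higher than that on path 2, -50.6 kcal/mol. One more pair of barriers remains to look at. The barrier in electronic energy above the separated molecules at B3LYP-D3(BJ)/def2-SVP in the gas phase on path 1, 14.4 kcal/mol, and that on path 2, 14.4 kcal/mol, are about the same.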